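Which bonds go when this bridged ring system gives up carbon dioxide, in what sequence, and how high is the climb?

Start with the drawing: `COC(=O)[C:9]1=[CH:5][C@H:2]2[C@@H](C)C[C@@H:4]1[O:6][C:3]2=O>>COC(=O)[C:9]1=[CH:4]C[C@H](C)[CH:2]=[CH:5]1.O=[C:3]=[O:6]`. The methyl ester group sits on C9, which is doubly bonded to C5. C5 is joined to C2, and C2 carries the carbonyl carbon C3 as well as a neighbouring carbon with a methyl group. C4 is bonded to C9, to a methylene group and to the ring oxygen O6, and O6 links C4 to C3.

As drawn, from left to right, this step is a retro-Diels-Alder loss of carbon dioxide from the bicyclic adduct of a 2-pyrone and an alkene.

Two bonds break: C2-C3 and C4-O6. C3 leaves with O6 and its carbonyl oxygen as carbon dioxide, so O6-C3 rises to a double bond. In the remaining ring, C2-C5 rises to a double bond, C9-C4 rises to a double bond, and C5-C9 drops to a single bond.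

From the structures alone, the forecaster reasoned that C4-O6 was the weaker and the more polarised of the two breaking bonds. Stretching C4-O6 should push negative charge onto O6 and the carbonyl oxygen; it should also give C4 allylic cationic character. Breaking C2-C3 ahead of it would leave an acyl carbon that could delocalise the charge less well. The forecaster concluded that C4-O6 would change before C2-C3. The forecaster argued that the height of the barrier would come from the ordinary sigma bonds that would have to fragment. It assumed that both bonds would have to stretch before the new pi bonds formed, so it expected a transition state around the middle of the path. The forecaster pictured a single saddle joining the two ends in one stage.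

Now to the calculation. From here on, unless the sentence names something else, read every energy as electronic energy at B3LYP-D3(BJ)/def2-SVP in the gas phase and every barrier as measured from the minimum at the reactant end of the path. Bond orders are Wiberg bond orders in the IAO basis and charges are IAO charges.

Take the two breaking bonds, C2-C3 and C4-O6: once 2% of the stretch of the path in which the bonds change lies behind, the electronic energy at B3LYP-D3(BJ)/def2-SVP in the gas phase has come to 7.7 kcal/mol above the minimum at the reactant end of the path; C2-C3 measures 1.54 Å (bond order 0.91), C4-O6 measures 1.60 Å (0.82).

Where does the transition state lie? The transition state lies at 51% of the stretch of the path in which the bonds change. On its place along the way, the blind forecast that the transition state would be central holds: early or late is judged here by the bond orders: on average the two breaking bonds have come 55% of their way at the transition state (early under 40%, late over 60%), which makes it central; the place on the way, in per cent of the stretch, is a second measure.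

Do the two bonds change in step, or one after the other? C4-O6 reaches half of its change at 39% of the stretch of the path in which the bonds change, and C2-C3 reaches half of its change at 57% of that stretch. The blind forecast that C4-O6 would change before C2-C3 along the path holds: along the path C4-O6 changes before C2-C3.

How high is that saddle? The calculation arrives at a barrier of 37.9 kcal/mol in electronic energy above the minimum at the reactant end of the path at ωB97M-V/def2-TZVP//B3LYP-D3(BJ)/def2-SVP in the gas phase. The path's own energies give a barrier of 31.6 kcal/mol in electronic energy above the minimum at the reactant end of the path at B3LYP-D3(BJ)/def2-SVP in the gas phase. The blind forecast of 32.0 kcal/mol for the barrier in electronic energy above the minimum at the reactant end of the path at B3LYP-D3(BJ)/def2-SVP in the gas phase proved 0.4 kcal/mol too high, which counts as a hit.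

As for the shape of the path, the blind forecast that the path would run in one stage holds: the path runs in one stage.

Look again at C2-C3 and C4-O6: once 76% of the stretch of the path in which the bonds change lies behind, the electronic energy at B3LYP-D3(BJ)/def2-SVP in the gas phase has come to 23.0 kcal/mol above the minimum at the reactant end of the path; C2-C3 measures 2.12 Å (bond order 0.22), C4-O6 measures 2.33 Å (0.07).

At 76% of that stretch the path is not yet at its end: the energy there lies 30.3 kcal/mol above the minimum at the product end of the path. The step comes out with a reaction energy that comes to -7.3 kcal/mol in electronic energy between the minima at the two ends of the path at B3LYP-D3(BJ)/def2-SVP in the gas phase.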